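The bonds that have to break in `O=[S@:4]1[CH2:2][CH:9]=[CH:5][C@H:1](c2ccc(Br)cc2)[O:7]1>>O=[S:4]=[O:7].Brc1ccc(/[CH:1]=[CH:5]\[CH:9]=[CH2:2])cc1` are C2-S4 and C1-O7. The step drawn here, read from left to right, is a retro-hetero-Diels-Alder loss of sulfur dioxide from a sultine to a diene. The reactant is a six-membered ring that runs S4, C2, C9, C5, C1, O7 and back to S4. S4 is a stereocentre: it carries an exocyclic oxygen through a double bond and has C2 and O7 as its ring neighbours. C2 is a methylene group. C9 and C5 each carry one hydrogen and share the carbon-carbon double bond of the ring. C1, the second stereocentre, bears one hydrogen and a para-bromophenyl group, and it links C5 to the ring oxygen O7. The aryl ring and its bromine stand outside the reacting atoms and are carried unchanged into the diene. Between atoms that start unbonded, the drawn reaction makes no new bond; the remaining changes are in bond order. O7-S4 rises to a double bond, which gives sulfur dioxide, with S4 now bonded to two oxygens and to no carbon. C2-C9 rises to a double bond, C5-C1 rises to a double bond, and C9-C5 drops to a single bond. C2 is now a terminal methylene group, and C1 is a vinylic carbon that bears the aryl group, drawn cis to C9 across the new double bond. Neither stereocentre survives in the products. At the saddle point the reacting atoms form a ring of six atoms, and the shape is endo. Both barriers are electronic energies in the gas phase, counted from the reactant at its lowest located minimum, on geometries from B3LYP-D3(BJ)/def2-SVP. From M06-2X/def2-TZVP to ωB97M-V/def2-TZVP this step's barrier goes from 25.8 kcal/mol to 25.9 kcal/mol: by +0.1 kcal/mol. That move has a median of -0.1 kcal/mol in its class (78 steps computed alike) and runs from -0.9 kcal/mol to +0.5 kcal/mol in eight of ten: this step lies inside that span. Between M06-2X/def2-TZVP and ωB97M-V/def2-TZVP the class's median move is small, -0.1 kcal/mol: on a next step of this class computed alike it is the allowance that counts: 0.8 kcal/mol around the barrier at M06-2X/def2-TZVP with the median added, as in eight of ten or more of these steps. On this step itself 25.8 kcal/mol with the median added gives 25.7 kcal/mol, 0.2 kcal/mol from the 25.9 kcal/mol at ωB97M-V/def2-TZVP: within that allowance.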